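`[H]/[O+]=[C-:6]/[N:3](N)/[C:1](N)=N/C`

Let us draw the ring on the board before anything else: three atoms, C6, N3 and C1. In the reactant `[H]/[O+]=[C-:6]/[N:3](N)/[C:1](N)=N/C` the atom N3 stands in the middle. It holds C6 on one side and C1 on the other, and it carries an amino group of its own as well. C6 is drawn with a formal negative charge, next to a protonated oxygen that is drawn positive. C1 is the carbon with an amino group and the double bond to the nitrogen that bears the methyl group.

Now the product, `C/N=[C:1](N)/[C:6](O)=[N:3]/N`. Here C6 stands in the middle. It carries a hydroxyl group, it is doubly bonded to N3, and it is singly bonded to C1. So the whole group on C1 has moved from nitrogen to the neighbouring carbon. Reading the two drawings against each other, we count two changes. C6-C1 forms. C1-N3 breaks. The link between C6 and N3 is there on both sides of the arrow, and it is the third edge of our triangle.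

What do we want to know? How far apart do C6 and C1 stand where the bond changes start? How high is the climb? Where on the way does the transition state lie? And how do the two bond changes stand to each other along the path?

Two conventions before we read anything. For the bonds, by bond order is meant the Wiberg bond order in the IAO basis, by charge the IAO charge. For the energies, energies are given in electronic energy at B3LYP-D3(BJ)/def2-SVP in the gas phase, unless something else is named, and a barrier is counted from the minimum at the reactant end of the path.

We begin at the reactant end and look at the open edge of the triangle, C6 to C1, and at the edge that is still closed. The calculation gives us this starting picture: 1% into the stretch of the path in which the bonds change, the electronic energy at B3LYP-D3(BJ)/def2-SVP in the gas phase stands at 18.2 kcal/mol above the minimum at the reactant end of the path; C6-C1 is 2.25 Å long (bond order 0.04), C1-N3 is 1.46 Å long (0.92).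

From here we keep our eyes on the migrating carbon C1, which has one partner to let go and one to take up. How is the path built as a whole? According to the calculation, the path has a single stage. Where is the top? The calculation finds that the transition state lies at 53% of the stretch of the path in which the bonds change, and judged by how far the bond changes have come, the transition state is central.

What does the triangle look like at that place? All three edges are of interest now, and for the two that change the calculation gives their state: 53% into the stretch of the path in which the bonds change, the electronic energy at B3LYP-D3(BJ)/def2-SVP in the gas phase stands at 39.5 kcal/mol above the minimum at the reactant end of the path; C6-C1 is 1.78 Å long (bond order 0.48), C1-N3 is 1.64 Å long (0.60).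

Now the question of how the two changes are spaced. For the new bond, the calculation says that C6-C1 reaches half of its change at 54% of the stretch of the path in which the bonds change. For the old bond, C1-N3 reaches half of its change at 57% of that stretch.

Then the height itself. For the top of this path the calculation gives a barrier of 39.5 kcal/mol in electronic energy above the minimum at the reactant end of the path at B3LYP-D3(BJ)/def2-SVP in the gas phase. On the same geometries, the second level gives a barrier of 39.7 kcal/mol in electronic energy above the minimum at the reactant end of the path at ωB97M-V/def2-TZVP//B3LYP-D3(BJ)/def2-SVP in the gas phase.

What remains is the far side. We look once again at C1 and ask where it stands with respect to its two partners when the changes are at their end, and what the energy is there. In the calculation, 99% into the stretch of the path in which the bonds change, the electronic energy at B3LYP-D3(BJ)/def2-SVP in the gas phase stands at 8.0 kcal/mol above the minimum at the reactant end of the path; C6-C1 is 1.51 Å long (bond order 0.94), C1-N3 is 2.14 Å long (0.06).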